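Study notes on one pair of nitrile oxide cycloadditions. The dipole is the same in both, `[O-:1][N+:8]#[C:6]c1cccc(F)c1`: the fluorophenyl ring sits on the nitrile carbon C6, then comes N8, and the oxygen O1 stands at the other end. The trifluoromethyl member as drawn is `Fc1cccc([C:6]#[N+:8][O-:1])c1.FC(F)(F)[C:2]#[CH:4]>>Fc1cccc(-[c:6]2[n:8][o:1][cH:4][c:2]2C(F)(F)F)c1`. The methoxymethyl member takes the alkyne `[CH:4]#[C:2]COC` instead. Each alkyne has a terminal carbon C4, which carries one hydrogen, and an inner carbon C2, which carries the group being changed. The change therefore sits directly on a reacting atom. Two new bonds form, C6-C2 and O1-C4, and they close a five-membered ring of C6, N8, O1, C4 and C2. In the product the changed group stands on the ring carbon next to the one that bears the fluorophenyl ring.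

The forecaster reasoned that the filled orbital of the dipole and the empty orbital of the alkyne would carry the main stabilizing interaction at the transition state. It thought the trifluoromethyl group would pull that empty orbital down and make C4 more electrophilic, which should suit bonding to the oxygen end. It thought the methoxymethyl group would do almost nothing electronically beyond a mild inductive pull, so that alkyne should behave like a plain terminal alkyne. The forecaster concluded that the trifluoromethyl member would have the lower barrier, and it guessed a definite size for the gap.

Here the level is ωB97M-V/def2-TZVP//B3LYP-D3(BJ)/def2-SVP in the gas phase, energies are told in electronic energy and a barrier is measured from the separated molecules, save where something else is named. The blind forecast that the trifluoromethyl member would have the lower barrier holds: the barrier in electronic energy above the separated molecules at ωB97M-V/def2-TZVP//B3LYP-D3(BJ)/def2-SVP in the gas phase for the trifluoromethyl member, 11.0 kcal/mol, is lower than that for the methoxymethyl member, 14.2 kcal/mol. On the size of the gap, the blind forecast of 2.5 kcal/mol for the gap by which the trifluoromethyl member would lie below the other, both barriers taken in electronic energy above the separated molecules at ωB97M-V/def2-TZVP//B3LYP-D3(BJ)/def2-SVP in the gas phase, came out 0.7 kcal/mol too small, which counts as a hit. For the swap on C2, the barrier in electronic energy above the separated molecules at ωB97M-V/def2-TZVP//B3LYP-D3(BJ)/def2-SVP in the gas phase of the methoxymethyl member lies 3.2 kcal/mol above that of the trifluoromethyl member.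

Now the two transition states. The bond orders are of Wiberg's kind, in the IAO basis, at B3LYP-D3(BJ)/def2-SVP. The group sits on C2, and the bonds to ask about are C6-C2, then O1-C4. The trifluoromethyl saddle point has 2.28 Å for C6-C2 and 2.20 Å for O1-C4 at the transition state of the trifluoromethyl member. The methoxymethyl saddle point has 2.26 Å for C6-C2 and 2.25 Å for O1-C4 at the transition state of the methoxymethyl member. Side by side, the two members are about the same in the C6-C2 distance, the share of its change in bond order that C6-C2 has made and the share of its change in bond order that O1-C4 has made, all at the transition state. At the oxygen end, O1-C4 at the transition state of the trifluoromethyl member, 2.20 Å, is shorter than that bond at the transition state of the methoxymethyl member, 2.25 Å. Within each member, O1-C4 and C6-C2 are about equally far along at the transition state of the trifluoromethyl member, and C6-C2 and O1-C4 are about equally far along at the transition state of the methoxymethyl member. As for the place on the path, the transition state is early in both members.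

At the end of the step, with the ring closed, the reaction energy in electronic energy between the separate, relaxed molecules of the two sides at ωB97M-V/def2-TZVP//B3LYP-D3(BJ)/def2-SVP in the gas phase for the methoxymethyl member, -85.7 kcal/mol, is higher than that for the trifluoromethyl member, -88.8 kcal/mol. Finally, on the method behind the geometries, the barrier in electronic energy above the separated molecules at B3LYP-D3(BJ)/def2-SVP in the gas phase for the trifluoromethyl member, 7.2 kcal/mol, is lower than that for the methoxymethyl member, 9.8 kcal/mol.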